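The forecaster's first thought on seeing `CO[C:6]([O:3][C@@H:1](CC(C)C)[CH:7]=[CH2:4])=[CH2:5]` go to `CO[C:6](=[O:3])[CH2:5][CH2:4]/[CH:7]=[CH:1]/CC(C)C` is of a shift in which six atoms pass the bonding round among themselves. Let us put those six on the board: O3, C6, C5, C4, C7 and C1. As drawn, C5-C4 forms and O3-C1 breaks. C6-O3 rises to a double bond, and C1-C7 rises to a double bond. C5-C6 drops to a single bond, and C7-C4 drops to a single bond. C6 carries a methoxy group, and C1 carries an isobutyl group.

From here we retell how the forecaster went on. The forecaster reasoned that the methoxy group on C6 should push electron density toward C5. It reasoned too that this group would steady positive character as the link between O3 and C1 lengthens. The forecaster argued that the secondary, alkyl-bearing C1 should tolerate partial cationic character. The forecaster concluded that the breaking bond would be visibly stretched at the saddle point, while the forming bond was expected to be still long. On position, the forecaster reasoned that such a shift should reach its saddle point with a small share of the bonding change done. It thought that the trade of an enol ether for an ester carbonyl should release much energy, so the saddle point was expected to lie early. For the barrier, the forecaster thought of the unsubstituted parent rearrangement as the reference. It reasoned that the alkoxy group and the alkyl group would bring the barrier down somewhat, and that the ordering of the chair would add some of it back.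

Now we turn to the optimised saddle point, where the reacting atoms form a ring of six atoms in a chair. The vibrational analysis there yields a single imaginary frequency of 414i cm-1. We look at the forming bond, and the structure has a C5-C4 distance of 2.53 Å at the transition state. The forecast of 2.30 Å for C5-C4 is 0.23 Å shorter than the calculated value. For reference, the finished bond shows a C5-C4 distance of 1.54 Å at the product end of the path. Next we ask about the breaking bond, which starts from an O3-C1 distance of 1.46 Å at the reactant end of the path. At the top of the path the geometry shows an O3-C1 distance of 1.87 Å at the transition state. On this second length, the forecast of 2.02 Å for O3-C1 is 0.15 Å longer than the calculated value and counts as a hit.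

How far has the bonding come at that point? A word on definitions: bond orders are Wiberg bond orders in the IAO basis and charges are IAO charges, at B3LYP-D3(BJ)/def2-SVP. By that count, C5-C4 has made 23% of its change in bond order at the transition state, and O3-C1 has made 47% of its change in bond order. Across the pair, the two forming and breaking bonds have made 35% of their change in bond order on average. As to where the saddle point sits on the path, the blind forecast that the transition state would be early holds: this is an early transition state.

That leaves the height. We fix the convention once: what follows is free energy (harmonic, 1 M) at ωB97M-V/def2-TZVP on geometries from B3LYP-D3(BJ)/def2-SVP in the gas phase wherever nothing else is named, with each barrier counted from the reactant at its lowest located minimum. The two ends of the reaction are separated by a reaction energy in free energy (harmonic, 1 M) between the separate, relaxed molecules of the two sides at ωB97M-V/def2-TZVP//B3LYP-D3(BJ)/def2-SVP in the gas phase that comes to -36.0 kcal/mol. For the climb to the chair, the calculation gives a 22.8 kcal/mol barrier in free energy (harmonic, 1 M) above the reactant at its lowest located minimum at ωB97M-V/def2-TZVP//B3LYP-D3(BJ)/def2-SVP in the gas phase. The blind forecast of 27.0 kcal/mol for the barrier in free energy (harmonic, 1 M) above the reactant at its lowest located minimum at ωB97M-V/def2-TZVP//B3LYP-D3(BJ)/def2-SVP in the gas phase lies 4.2 kcal/mol over the calculated value.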